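Which bonds change in this cyclobutanone, and what margin should I keep on the barrier of a further reaction of its class?

Good question, and we start with what sits on and next to the reacting atoms in the drawing: `O=[C:7]1[CH2:5][CH2:2][C@@H:1]1c1ncco1>>O=[C:7]=[CH:1]c1ncco1.[CH2:5]=[CH2:2]`.

As drawn, from left to right, this step is a [2+2] cycloreversion of a cyclobutanone to a ketene and an alkene.

Take the left side slowly. The reactant has a four-membered ring of carbon atoms, and going round it you meet C7, C5, C2 and C1, with C1 joined back to C7. C7 is the carbonyl carbon: it bears the doubly bonded oxygen and no hydrogen. C5 and C2 are two methylene groups side by side, each with two hydrogens; C5 is joined to C7 and C2 is joined to C1. C1 bears one hydrogen and the one substituent on the ring, an oxazole. That oxazole is a five-membered aromatic ring with one nitrogen and one oxygen, and it is attached through the carbon that stands between those two heteroatoms. C1 is also a stereocentre, drawn with a defined configuration. The two carbons flanking C7 therefore differ: C1 carries the oxazole, and C5 carries hydrogens alone. None of the oxazole atoms has a label, and the ring is drawn the same on both sides.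

Now the changes. All four bonds of the four-membered ring are involved. The C1-C2 and C5-C7 bonds, which face each other across the ring, break. The C1-C7 bond rises to a double bond, and the C2-C5 bond rises to a double bond.

Two molecules stand on the right. One is the ketene `O=[C:7]=[CH:1]c1ncco1`, where C7 bears just the oxygen and C1, and C1 bears its hydrogen and the oxazole. The other is ethene `[CH2:5]=[CH2:2]`, where C2 and C5 each bear two hydrogens.

Both barriers count from the reactant at its lowest located minimum, at B3LYP-D3(BJ)/def2-SVP in the gas phase, with geometries and harmonic frequencies of that level; in this class one molecule passes through the saddle point.

Added here is the change in zero-point energy, the energy that a molecule's vibrations keep even at absolute zero.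

A correction of -2.0 kcal/mol leads from 44.9 kcal/mol in electronic energy to 42.9 kcal/mol with zero-point energy.

In the 44 reactions counted for this class the median correction is -2.2 kcal/mol, four in five from -2.6 kcal/mol to -2.0 kcal/mol.

Among these reactions a correction of -2.2 kcal/mol brought the electronic barrier to the one with zero-point energy, within a margin of 0.4 kcal/mol, in at least four cases in five.

Here: 42.7 kcal/mol with the median correction, 42.9 kcal/mol by the calculation: 0.2 kcal/mol apart, inside the margin.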